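The forecaster's first thought on seeing the structures was of the atoms that would have to move. The step as drawn is `CCO[C@@H:4]([CH:1]=[CH2:8])[O:7][C:5](C(F)(F)F)=[NH:6]>>CCO/[CH:4]=[CH:1]/[CH2:8][NH:6][C:5](C(F)(F)F)=[O:7]`.

As drawn, from left to right, this step is a [3,3]-sigmatropic rearrangement of an allylic imidate to an amide (the Overman type).

What can be read off the drawing? In the reactant, C4 bears the ethoxy group, O7 and C1, and C1 is doubly bonded to C8. C5 carries the trifluoromethyl group, O7 and a double bond to N6. The bond N6-C8 forms and O7-C4 breaks. C1-C8 drops to a single bond and C4-C1 rises to a double bond. In the same step, N6-C5 drops to a single bond and C5-O7 rises to a double bond.

How high should the barrier be? The forecaster reasoned that the ethoxy group would spread the positive character developing on C4 as O7-C4 stretches. It argued that this should lower the barrier markedly. The trifluoromethyl group was thought to assist mildly.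

How long should the two changing bonds be at the transition state? The forecaster reasoned that the same help at C4 would make the transition state dissociative. It expected a long breaking bond and a distant forming bond.

Where on the path should the transition state stand? The forecaster reasoned that the amide and the conjugated enol ether would give a large driving force, so the transition state should be early.

The energies come next. Unless something else is named, an energy here is an enthalpy at ωB97M-V/def2-TZVP on geometries from B3LYP-D3(BJ)/def2-SVP in the gas phase and a barrier is counted from the reactant at its lowest located minimum. Between the two ends of the step, the calculation has a reaction energy of -16.1 kcal/mol at ωB97M-V/def2-TZVP//B3LYP-D3(BJ)/def2-SVP in the gas phase, in enthalpy, between the reactant and the product, each at its lowest located minimum. For the climb it gives a barrier of 26.3 kcal/mol at ωB97M-V/def2-TZVP//B3LYP-D3(BJ)/def2-SVP in the gas phase, in enthalpy, above the reactant at its lowest located minimum. The blind forecast of 21.0 kcal/mol for the barrier in enthalpy above the reactant at its lowest located minimum at ωB97M-V/def2-TZVP//B3LYP-D3(BJ)/def2-SVP in the gas phase came out 5.3 kcal/mol too low.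

Now the geometry of the saddle region. The optimised transition state is a chair, a ring of six reacting atoms, with a single imaginary frequency of 236i cm-1. The breaking bond starts from O7-C4 at 1.47 Å at the reactant end of the path, and the transition state has O7-C4 at 2.14 Å at the transition state. The forecast of 2.15 Å for O7-C4 came out 0.01 Å too long, which counts as a hit.

The new bond ends with N6-C8 at 1.45 Å at the product end of the path, and the transition state has N6-C8 at 2.38 Å at the transition state. The forecast of 2.35 Å for N6-C8 came out 0.03 Å too short, which counts as a hit.

How far has each bond come at that point? By bond order is meant the Wiberg bond order in the IAO basis, by charge the IAO charge, at B3LYP-D3(BJ)/def2-SVP. The two bonds that break and form stand at an O7-C4 bond order of 0.23 at the transition state and an N6-C8 bond order of 0.21. Next come a C5-O7 bond order of 1.39 and a C4-C1 bond order of 1.29. Beside them stand an N6-C5 bond order of 1.58 and a C1-C8 bond order of 1.62.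

What do these values come to as progress along the path? O7-C4 stands at 72% of its change in bond order. N6-C8 stands at 21% of its change in bond order. At the transition state, O7-C4 is further along than N6-C8. Of the stretching of the two forming and breaking bonds in the imaginary mode, N6-C8 makes up 62%. Along the path the bonds change in one stage. On average the two forming and breaking bonds stand at 46% of their change in bond order at the transition state. The blind forecast that the transition state would be early does not hold: this is a central transition state.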